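`C=C/[CH:4]=[N+:3](/C)[O-:8].FC(F)(F)C[C:7]#[CH:2]>>C=C[C@@H:4]1[N:3](C)[O:8][CH:2]=[C:7]1CC(F)(F)F`

`C/[CH:4]=[N+:3](/C)[O-:8].FC(F)(F)C[C:7]#[CH:2]>>C[C@@H:4]1[N:3](C)[O:8][CH:2]=[C:7]1CC(F)(F)F`

The two reactions drawn here belong to one class: read from left to right, each is a 1,3-dipolar cycloaddition of a nitrone to an alkyne.

The two structures differ at one position: C4 of the nitrone carries a vinyl group in the vinyl member and a methyl group in the methyl member. This carbon is joined to N3 by the double bond of the nitrone and also bears one hydrogen. N3 carries a methyl group and a formal positive charge; O8, bonded to N3, carries a formal negative charge. The partner is the same in both members: a terminal alkyne whose triple bond joins C2, which bears hydrogen, to C7, which bears a methylene group capped by a trifluoromethyl group. Two bonds form in each reaction, C4-C7 and O8-C2. The C4-N3 bond drops to a single bond, and C7-C2 drops to a double bond. No bond is drawn as breaking. The varied group stands directly on C4, a reacting atom and one end of the new C4-C7 bond. Each product is a neutral five-membered ring of O8, N3, C4, C7 and C2, with its double bond between C7 and C2. In the vinyl member's product, C4 bears the intact vinyl group; in the methyl member's product, it bears the methyl group.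

The geometries come from B3LYP-D3(BJ)/def2-SVP for both levels; either member's barrier starts from the separated molecules; all barriers here are electronic energies in the gas phase; which barrier is the lower is said only for gaps over 1.0 kcal/mol. At B3LYP-D3(BJ)/def2-SVP the calculation gives 8.2 kcal/mol for the vinyl member and 8.1 kcal/mol for the methyl member: the two lie 0.1 kcal/mol apart, too close to call. For the vinyl member the barrier at ωB97M-V/def2-TZVP is 12.8 kcal/mol, for the methyl member it is 14.1 kcal/mol; between the two lies a gap of 1.3 kcal/mol, the vinyl member being the lower. With the change of level the vinyl member's barrier moves by +4.6 kcal/mol and the methyl member's by +6.0 kcal/mol; the methyl member's barrier less the vinyl member's makes a gap of -0.1 kcal/mol before the change and of +1.3 kcal/mol after, a move of 1.4 kcal/mol. Taking the counted pairs of the class together, 430 pairs of 410 reactions, barriers move by 4.8 kcal/mol in the median, gaps by 0.5 kcal/mol, each taken without its sign; in eight of ten pairs the gap moves by 0.9 kcal/mol at most; the order that is called at B3LYP-D3(BJ)/def2-SVP, in 282 pairs, stands at ωB97M-V/def2-TZVP in 232, is turned round in 1 and is too close to call in 49; this pair is among those counted. As for a further pair of this class, the gap at B3LYP-D3(BJ)/def2-SVP stands for the gap at ωB97M-V/def2-TZVP, give or take 0.9 kcal/mol in eight cases of ten; against a gap's 0.5 kcal/mol, a barrier's own median move is 4.8 kcal/mol: twice as much or more; none of these numbers says how accurate either level is. The gap of this pair moves by 1.4 kcal/mol, which lies beyond the 0.9 kcal/mol that covers eight cases of ten; the order of the two is too close to call at B3LYP-D3(BJ)/def2-SVP and called at ωB97M-V/def2-TZVP, with the vinyl member the lower.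

How often such an estimate holds was counted on some computed cases of the class; for further cases it may hold less often.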